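`CS[C:3](=[S:9])[O:6][c:4]1ccccc1-c1cc(F)cc(F)c1`

Three groups sit on C3 in the reactant: a methylsulfanyl group, the doubly bonded S9 and O6. O6 also carries C4, a carbon of a benzene ring, and the ring carbon next to C4 bears a second benzene ring with two fluorine atoms on it. The step as drawn runs `CS[C:3](=[S:9])[O:6][c:4]1ccccc1-c1cc(F)cc(F)c1>>CS[C:3]([S:9][c:4]1ccccc1-c1cc(F)cc(F)c1)=[O:6]`. The step drawn here, read from left to right, is a 1,3 shift of an aryl group from oxygen to sulfur in O-aryl thiono compounds. Read off the two structures, C4-S9 forms and C4-O6 breaks, while O6-C3 rises to a double bond and C3-S9 drops to a single bond. C4 thus changes its partner, and C3 keeps all of its heteroatoms. How long are the two bonds at C4 at the saddle point? How far has each come towards its product bond order, and where between reactant and product does that point lie? What happens to the charges on C4 and on the two heteroatoms between which it moves?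

The optimised saddle point, which has a single imaginary frequency of 552i cm-1, shows lengths of 2.31 Å for C4-S9 and 1.88 Å for C4-O6 at the transition state. The path begins with a C4-O6 distance of 1.39 Å at the reactant end of the path and ends with a C4-S9 distance of 1.79 Å at the product end of the path. In the following, the charges are IAO charges and the bond orders are of Wiberg's kind, in the IAO basis, at B3LYP-D3(BJ)/def2-SVP. The bonds at C4 stand at C4-S9 with a bond order of 0.52 at the transition state and C4-O6 with a bond order of 0.42. Around C3, the same structure has O6-C3 with a bond order of 1.41 and C3-S9 with a bond order of 1.33. C4-S9 has covered 52% of the way to its product bond order, and C4-O6 has covered 56% of the way to its product bond order. C4-O6 and C4-S9 are about equally far along at the transition state. As for its place on the path, the transition state is central, and along the path the bonds change in one stage.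

Now the charges. For S9, the calculation has -0.15 e on S9 at the reactant end of the path and -0.04 e on S9 at the transition state. For O6, the corresponding pair is -0.30 e on O6 at the reactant end of the path and -0.38 e on O6 at the transition state. The migrating carbon carries 0.19 e on C4 at the reactant end of the path and 0.16 e on C4 at the transition state.

How high does the saddle point stand, and where does the step end? Here, energies are given in electronic energy with zero-point energy at ωB97M-V/def2-TZVP//B3LYP-D3(BJ)/def2-SVP in the gas phase and a barrier is counted from the reactant at its lowest located minimum, unless something else is named. The climb comes out as a 40.6 kcal/mol barrier at ωB97M-V/def2-TZVP//B3LYP-D3(BJ)/def2-SVP in the gas phase, in electronic energy with zero-point energy, above the reactant at its lowest located minimum. The step ends with a reaction energy of -14.3 kcal/mol at ωB97M-V/def2-TZVP//B3LYP-D3(BJ)/def2-SVP in the gas phase, in electronic energy with zero-point energy, between the reactant and the product, each at its lowest located minimum.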